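What has to be known first is which bonds are made and which are broken in `C/[N:9]=[C:4](\C1CC1)[N-:6][N+:3]#[C:8]c1ccc(Br)cc1>>C[n:9]1[c:4](C2CC2)[n:6][n:3][c:8]1-c1ccc(Br)cc1`. As drawn, C8-N9 forms and no bond breaks. N3 and C8 start out joined by a triple bond, C4 and N9 by a double bond, N6 and C4 by a single bond, and in the product each of these pairs stands in the ring. The product carries a five-membered ring, with the methyl group on one nitrogen and the cyclopropyl and bromophenyl groups on the two carbons. The step drawn here, read from left to right, is a ring closure of an N-imidoyl nitrile imine to a 4H-1,2,4-triazole.

How high is the climb to the saddle point, and what exactly does that question ask? One saddle point can carry several numbers, so three things need fixing: which energy, counted from where, and at which level. Energies are given in electronic energy at ωB97M-V/def2-TZVP//B3LYP-D3(BJ)/def2-SVP in the gas phase and a barrier is counted from the reactant at its lowest located minimum, unless something else is named. The starting figure is a barrier of 4.3 kcal/mol at ωB97M-V/def2-TZVP//B3LYP-D3(BJ)/def2-SVP in the gas phase, in electronic energy, above the reactant at its lowest located minimum.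

What does the vibrational zero point do to it? Once included, the step shows a barrier of 3.8 kcal/mol at ωB97M-V/def2-TZVP//B3LYP-D3(BJ)/def2-SVP in the gas phase, in electronic energy with zero-point energy, above the reactant at its lowest located minimum. Enthalpy is the next kind to check, and it gives a barrier of 3.3 kcal/mol at ωB97M-V/def2-TZVP//B3LYP-D3(BJ)/def2-SVP in the gas phase, in enthalpy, above the reactant at its lowest located minimum. The free energy of activation is the difference in free energy between the saddle point and the reactant. That quantity comes to a barrier of 4.4 kcal/mol at ωB97M-V/def2-TZVP//B3LYP-D3(BJ)/def2-SVP in the gas phase, in free energy (harmonic, 1 atm), above the reactant at its lowest located minimum.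

Does the handling of the low modes matter? Their treatment after Grimme gives a barrier of 4.4 kcal/mol at ωB97M-V/def2-TZVP//B3LYP-D3(BJ)/def2-SVP in the gas phase, in free energy (low modes after Grimme, 1 atm), above the reactant at its lowest located minimum. And the standard state? With the other standard state, the harmonic treatment stands at a barrier of 4.4 kcal/mol at ωB97M-V/def2-TZVP//B3LYP-D3(BJ)/def2-SVP in the gas phase, in free energy (harmonic, 1 M), above the reactant at its lowest located minimum. The treatment of the low modes then stands at a barrier of 4.4 kcal/mol at ωB97M-V/def2-TZVP//B3LYP-D3(BJ)/def2-SVP in the gas phase, in free energy (low modes after Grimme, 1 M), above the reactant at its lowest located minimum.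

What of the method itself? Across the levels tried, the barrier in electronic energy above the reactant at its lowest located minimum in the gas phase, always with the saddle point and the minima on both sides as optimised at B3LYP-D3(BJ)/def2-SVP, comes to 4.4 kcal/mol at B3LYP-D3(BJ)/def2-SVP, 4.9 kcal/mol at B3LYP/6-31G(d), 5.4 kcal/mol at M06-2X/6-31G(d) and 4.3 kcal/mol at ωB97M-V/def2-TZVP. Pairing two of them, in electronic energy in the gas phase, the change from B3LYP-D3(BJ)/def2-SVP to B3LYP/6-31G(d)//B3LYP-D3(BJ)/def2-SVP moves the barrier, counted from the reactant at its lowest located minimum, by 0.5 kcal/mol: the two values count as about the same.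

Where does the step lead? The closure has a -64.1 kcal/mol reaction energy at ωB97M-V/def2-TZVP//B3LYP-D3(BJ)/def2-SVP in the gas phase, in electronic energy, between the minima at the two ends of the path. It also has a -55.1 kcal/mol reaction energy at B3LYP-D3(BJ)/def2-SVP in the gas phase, in electronic energy, between the minima at the two ends of the path.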